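Student: What does it take to add a hydrogen molecule to the isocyanate `[H]/N=C(\C)[N:3]=[C:4]=O`, and how near does a guess from the structures alone come?

Let me begin with the forecaster's first thought. The forecaster reasoned that nothing in the drawn reactants polarises the strong bond of the hydrogen molecule, and it reasoned that a four-membered arrangement of the reacting atoms has an unfavourable orbital pattern. A costly climb was therefore expected. The forecaster thought that several features should bring the cost beneath what an unassisted addition of hydrogen to a carbon-heteroatom double bond would usually need. In the forecaster's view the cumulene carbon C4 was strongly electrophilic and could bend cheaply to accept a hydride-like Ha. It reasoned that N3 had an in-plane lone pair to take up a proton-like Hb. The forecaster thought that the substituent on N3 would take away some basicity but would stabilise the developing amide nitrogen.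

On geometry, the forecaster expected a strongly polarised hydrogen molecule, clearly stretched from its resting length. It reasoned that Ha would be handed over as a hydride, and it therefore expected a C4-Ha contact well on toward the product's value. For the look of the transition state the forecaster argued that neither side should shape the geometry, because it judged the reaction only moderately favourable and the climb very costly. The call was therefore expected to be central.

Before any numbers, read the drawing yourself. The labelled reaction is `[H]/N=C(\C)[N:3]=[C:4]=O.[H][H]>>[H]/N=C(\C)[NH:3][CH:4]=O`. The hydrogen molecule `[H][H]` lies next to the N3-C4 double bond of `[H]/N=C(\C)[N:3]=[C:4]=O`. Between reactants and product Hb-Ha breaks, C4-Ha forms and N3-Hb forms, while N3-C4 drops to a single bond. The outcome is one molecule, `[H]/N=C(\C)[NH:3][CH:4]=O`. At the saddle point the reacting atoms make a ring of four atoms.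

The energies are electronic energies at B3LYP-D3/TZVP in the gas phase, each side as the set optimised it, each molecule on its own: the energies and the saddle point come from the RGD1 data set, which assigned the saddle point to this reaction with a trained classifier and reports no path followed from it at a DFT level. Ours are the bond orders (Wiberg, IAO basis) and the IAO charges, at B3LYP-D3(BJ)/def2-SVP on the set's geometries.

Take the geometry of that ring one bond at a time. For the carbon end the optimised structure has a C4-Ha distance of 1.49 Å at the transition state. On this contact, the forecast of 1.35 Å for C4-Ha is 0.14 Å shorter than the calculated value and counts as a hit. The bond inside the hydrogen molecule comes next, and the saddle point shows an Hb-Ha distance of 0.99 Å. The forecast of 1.02 Å for Hb-Ha is 0.03 Å longer than the calculated value and counts as a hit. The remaining side of the ring closes with an N3-Hb distance of 1.39 Å.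

Lengths say where the atoms are; bond orders say how much bonding there is. In the Wiberg analysis one finds Hb-Ha with a bond order of 0.35, and N3-C4 with a bond order of 1.48. Expressed as shares of each bond's change, Hb-Ha stands at 65% of its change in bond order. For the two new bonds, C4-Ha stands at 42% of its change in bond order, and N3-Hb stands at 36% of its change in bond order. Set against each of them in turn, Hb-Ha is further along than C4-Ha at the transition state, and at the transition state, Hb-Ha is further along than N3-Hb. On average the three forming and breaking bonds stand at 48% of their change in bond order at the transition state. Concerning the character of the saddle point as a whole, the blind forecast that the transition state would be central holds: this is a central transition state.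

Now the energies, which you asked about at the beginning. Comparing the two sides gives a reaction energy that comes to -25.3 kcal/mol. For the back reaction the calculation has a reverse barrier of 86.2 kcal/mol above the product. In the forward direction the addition faces a barrier of 60.8 kcal/mol above the separate reactants. As to that height, the blind forecast of 60.0 kcal/mol for the barrier lies 0.8 kcal/mol under the calculated value and counts as a hit.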